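`N#Cc1ccc([C:7]#[N+:4][S-:1])cc1.C[C:8]#[C:2]Br>>C[c:8]1[s:1][n:4][c:7](-c2ccc(C#N)cc2)[c:2]1Br`

`Fc1ccccc1[C:7]#[N+:4][S-:1].C[C:8]#[C:2]Br>>C[c:8]1[s:1][n:4][c:7](-c2ccccc2F)[c:2]1Br`

Taken from left to right as drawn, each of the two reactions is a 1,3-dipolar cycloaddition of a nitrile sulfide to an alkyne.

Both members share one alkyne on the left-hand side, with a methyl group on C8, a bromine atom on C2, and the triple bond C2-C8 between them. Each left-hand side also holds one nitrile sulfide, an open chain of C7, N4 and S1, in which C7 and N4 are joined by a triple bond, N4 carries a formal positive charge and S1 a formal negative one. Each right-hand side is a single neutral molecule with a five-membered ring of S1, N4, C7, C2 and C8. Two bonds are new there: C7-C2 forms, joining the nitrile carbon to the bromine-bearing alkyne carbon, and S1-C8 forms, joining sulfur to the methyl-bearing alkyne carbon. No bond between the labelled atoms is gone. The triple bonds C7-N4 and C2-C8 of the left-hand side are ring bonds on the right-hand side, where N4 and S1 carry no formal charge.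

The one group that changes is the aryl group on C7. On both sides of each reaction, this group is bound directly to C7, an atom whose bonds change. In the 4-cyanophenyl member, the cyano group stands on the ring carbon opposite the one bound to C7, three ring bonds from it. In the 2-fluorophenyl member, the fluorine atom stands on the ring carbon next to the one bound to C7.

One definition serves both members: right-hand side less left-hand side, taken between the separate, relaxed molecules of the two sides; the same structures, those optimised at B3LYP-D3(BJ)/def2-SVP, are used at both levels; two reaction energies within 1.0 kcal/mol of each other are too close to call; otherwise the more negative one is named as the lower; the reaction energies compared are electronic ones, for the gas phase.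

The 4-cyanophenyl member's reaction energy at M06-2X/def2-TZVP amounts to -83.2 kcal/mol, the 2-fluorophenyl member's to -81.7 kcal/mol, so that the 4-cyanophenyl member lies 1.5 kcal/mol lower.

The 4-cyanophenyl member has a reaction energy of -91.2 kcal/mol at ωB97M-V/def2-TZVP, the 2-fluorophenyl member one of -89.9 kcal/mol, so that the 4-cyanophenyl member lies 1.3 kcal/mol lower.

Subtracting the 4-cyanophenyl member's reaction energy from the 2-fluorophenyl member's gives the energy of a formal exchange: the 2-fluorophenyl member's reaction forwards, the 4-cyanophenyl member's backwards.

As the level changes, the 4-cyanophenyl member's reaction energy shifts by -8.0 kcal/mol, the 2-fluorophenyl member's by -8.2 kcal/mol; with its sign, the difference is +1.5 kcal/mol before and +1.3 kcal/mol after the change, 0.2 kcal/mol apart.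

Within the class (434 counted pairs from 325 reactions), the median shift of a reaction energy is 7.1 kcal/mol in size, the median change of a difference 0.2 kcal/mol; eight in ten differences change by 0.6 kcal/mol or less; for the 235 pairs that can be ranked at M06-2X/def2-TZVP, the ranking at ωB97M-V/def2-TZVP is the same in 222, reversed in none and too close to call in 13; this pair was itself counted for the class.

For a pair of the class that was not counted, estimate the difference at ωB97M-V/def2-TZVP by the one at M06-2X/def2-TZVP; eight times out of ten the two lie within 0.6 kcal/mol; in 222 of the 235 ranked pairs the lower member stays the same; one reaction energy alone shifts by 7.1 kcal/mol in the median, at least double the 0.2 kcal/mol of a difference; the 0.6 kcal/mol reflects how the differences scatter, not how accurate either level is.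

Carried over unchanged, this pair's difference would be off by 0.2 kcal/mol, within the 0.6 kcal/mol allowed; at M06-2X/def2-TZVP as at ωB97M-V/def2-TZVP, the lower reaction energy belongs to the 4-cyanophenyl member.

How often such an estimate holds was counted on some computed cases of the class; for further cases it may hold less often.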